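The groups on and next to the reacting atoms can be read straight off the drawing: `C[Si](C)(C)C/[N:9]=[CH:7]/[CH:2]=[N+:3]=[N-:6]>>C[Si](C)(C)C[n:9]1[cH:7][cH:2][n:3][n:6]1`. As drawn, from left to right, this step is a ring closure of an alpha-diazoimine to a 1,2,3-triazole. The left-hand side is one open chain. Its imine nitrogen, N9, carries a trimethylsilylmethyl group, with a methylene carbon standing between N9 and the silicon. C7, the imine carbon, and C2, the diazo carbon, each carry one hydrogen. The diazo group runs out from C2 through N3 to N6, with a formal plus charge on the middle nitrogen, N3, and a formal minus charge on the terminal nitrogen, N6. N9 and N6 are the two atoms that meet, and in the open chain they are linked through C7, C2 and N3. The right-hand side is also one molecule: a neutral five-membered ring of two carbons and three nitrogens in a row. The new bond is N9-N6, and it closes the ring. One bond forms and none is lost. The formal charges on N3 and N6 are absent from the product. Written out with alternating single and double bonds, the ring has the imine bond changed: N9-C7 drops to a single bond. C7-C2 rises to a double bond, and C2-N3 drops to a single bond. Everything here is at B3LYP-D3(BJ)/def2-SVP in the gas phase, the geometries and harmonic frequencies too; the class is one in which one molecule becomes another; for both reaction energies the reactant side's energy is taken off the product side's: a difference between the reactant and the product, each at its lowest located minimum. This step's reaction energy is -23.4 kcal/mol in electronic energy and -20.8 kcal/mol with zero-point energy: a correction of +2.6 kcal/mol. Every vibration keeps some energy even at absolute zero, its zero-point energy; no molecule is gained or lost here, so the correction reflects stiffer or softer vibrations, not more or fewer of them. Leaving the class aside and counting all 14,077 computed steps in which one molecule becomes another, none larger than 26 non-hydrogen atoms, the corrections centre on a median of 0.0 kcal/mol, with four in five between -0.9 kcal/mol and +1.8 kcal/mol; a step of an unknown class can go by its electronic reaction energy alone, give or take 1.8 kcal/mol. The 92 steps counted for this class have their median correction at +2.1 kcal/mol, and four in five of the corrections lie between +1.8 kcal/mol and +2.5 kcal/mol; this step's own correction lies over that range. To estimate the reaction energy with zero-point energy of a further step of this class, add 2.1 kcal/mol to its electronic reaction energy and allow 0.4 kcal/mol, that range's farthest reach from its median; it is the correction's spread that the margin measures: how accurate the reaction energy is at this level is another matter. Here the rule by the count of molecules leaves -23.4 kcal/mol as it stands, and the calculation gives -20.8 kcal/mol: a gap of 2.6 kcal/mol, outside that rule's margin of 1.8 kcal/mol. With the class known, -23.4 kcal/mol plus 2.1 kcal/mol comes to -21.3 kcal/mol, which leaves 0.5 kcal/mol to the computed -20.8 kcal/mol, outside the class's margin of 0.4 kcal/mol; of the two the class's rule lands nearer.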